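Around the reacting atoms of the reactant `N#Cc1ccc([C@@H:7]([CH:8]=[CH2:1])[O:9][C:5](C(Cl)(Cl)Cl)=[NH:2])cc1`, the groups can be read directly from the drawing. C7 bears a para-cyanophenyl group, a hydrogen, O9 and the vinyl unit made of C8 and C1, so C7 is a stereocentre. C5, joined to O9 by a single bond and to N2 by a double bond, bears a trichloromethyl group. N2 bears one hydrogen, C8 bears one, and the terminal carbon C1 bears two. The cyano group stands on the benzene ring para to C7 and has no direct bond to a reacting atom. The product is `N#Cc1ccc(/[CH:7]=[CH:8]/[CH2:1][NH:2][C:5](C(Cl)(Cl)Cl)=[O:9])cc1`, and both structures carry no formal charge. The step drawn here, read from left to right, is a [3,3]-sigmatropic rearrangement of an allylic imidate to an amide (the Overman type).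

The reacting set consists of O9, C5 and N2 on one side and C7, C8 and C1 on the other. N2-C1 forms, a new bond between the imidate nitrogen and the terminal carbon of the vinyl unit. O9-C7 breaks, which detaches the oxygen from the carbon bearing the para-cyanophenyl group. In the same step, C5-O9 rises to a double bond and N2-C5 drops to a single bond, which turns the imidate into the amide with O9 as its carbonyl oxygen. Along the carbon chain, C7-C8 rises to a double bond and C8-C1 drops to a single bond. C7 therefore ends as an alkene carbon bearing the para-cyanophenyl group and one hydrogen, and the stereocentre of the reactant is gone. The trichloromethyl group stays on C5, now the carbonyl carbon of the amide. N2 keeps its hydrogen and now links C5 to C1, while C1 keeps its two hydrogens and becomes a methylene group between N2 and the alkene. No hydrogen moves between atoms. At the saddle point, the six reacting atoms form a ring with a chair shape, lying roughly as in the chair form of cyclohexane.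

Counted from the minimum at the reactant end of the path, the energies are electronic, at B3LYP-D3(BJ)/def2-SVP in the gas phase; how far a bond has come is measured by the share made of its change in Wiberg bond order from end to end of the path. 26.3 kcal/mol up to the saddle point, -24.1 kcal/mol from end to end of the path. The saddle point in numbers: N2-C1 2.37 Å (bond order 0.21) and O9-C7 2.00 Å (bond order 0.35). The 221 steps of its class, computed alike, have a median of 44% for how far the two forming and breaking bonds have come at the saddle point, and eight of ten lie between 41% and 47%; here it is 41% on the mean: this step lies at the lower edge of that span, within a point of its end. Cut in two at their median reaction energy, -20.4 kcal/mol, these steps part so: the more downhill half has its saddle points at a median of 43%, the other half at 46%: 3 points apart, the more downhill half the less far along, but step by step the tie is weak (a correlation of +0.46 between reaction energy and progress; under +0.50): in this class the two halves do not part clearly; this step is of the more downhill half. Taken class by class, 167 classes computed alike: the classes' saddle points lie at a median of 26% in the third with the most downhill median reaction energies (-107.9 kcal/mol to -35.0 kcal/mol), 39% in the middle third, 51% in the third at the uphill end (-7.8 kcal/mol to +38.4 kcal/mol); this step's class, at -20.4 kcal/mol, belongs to the middle third; for related steps textbooks know this direction, the more downhill the earlier the saddle point, as the Hammond postulate. Of every 100 steps of this step's class 0 have the bond in N2-C1's place further along at the saddle point, 94 the one in O9-C7's place, and in 6 the two are level or no call can be made; in this step O9-C7 is the further along. In this step's class the bonds have come within 3 points of the class's median in eight of ten or more of the steps: so much to allow for on a next step of the class. With the geometries unchanged, a better level, ωB97M-V/def2-TZVP, gives this step a barrier of 33.4 kcal/mol and a reaction energy of -19.5 kcal/mol. At ωB97M-V/def2-TZVP the median reaction energy for this step's class would be about -17 kcal/mol in place of -20.4 kcal/mol.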